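How high is the barrier for this step? I have one drawing, and I start there.

`[CoH:3]<-1(<-[CH2:6]=[CH:5]1CN(c1ccccn1)OCc1ccc(OC)cc1)(<-[P:4](c1ccccc1)(c1ccccc1)c1ccccc1)(<-[C-]#[O+])<-[C-:1]#[O+]>>[Co:3]([CH2:6][CH2:5]CN(OCc1ccc(OC)cc1)c1ncccc1)(<-[P:4](c1ccccc1)(c1ccccc1)c1ccccc1)(<-[C-:1]#[O+])<-[C-]#[O+]`

Arrows in the drawing mark atoms through which ligands lend electrons to the metal, and neighbouring carbons with arrows are held side-on as one unit. I begin with the metal. In the starting complex Co3 bears triphenylphosphine and two carbon monoxide ligands. Co3 also carries H3, and it holds the alkene C5-C6 side-on. The chain on C5 ends in a nitrogen that carries a pyridine ring and a para-methoxybenzyloxy group. I leave that group aside and stay at the metal. What kind of step is this? In kind, the step is an insertion of an alkene into a cobalt-hydrogen bond that gives the linear alkyl. Which bonds take part? C5-H3 forms, and Co3-H3 and Co3-C5 pass into an agostic contact. A neural network potential named OrbMol v2 supplied both energies and geometries; OrbMol v2 approximates ωB97M-V/def2-TZVPD, and a small network trained at this level on like steps corrected energies and geometries alike. I go back to the metal for its layout. At the start the alkene is already lined up with the bond from Co3 to H3. At the start P4 stands opposite H3 on Co3, and at the end it still stands opposite H3.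

The forecaster saw the drawing, the kind of step, the method and a note on the starting form, and no number. The forecaster read a crowded, electron-saturated hydride whose alkene needed little reorganisation. It reasoned that H3, a small and mobile group, could pass to C5 at low cost on a first-row metal while C6 stayed on cobalt. It judged that the strongly donating phosphine opposite H3 loosened the cobalt-hydrogen bond, and that the withdrawing carbonyls made the bound alkene readier to accept the hydrogen. From these points it expected a modest barrier. It pictured the product as an electron-deficient alkyl, with its open site only partly filled by a weak agostic contact or perhaps a nearby heteroatom. It weighed the new carbon-hydrogen bond and the relief around the phosphine against the lost alkene donation and metal-hydrogen bond, and judged the step mildly downhill. It expected a fairly early saddle point, with H3 bridging but still nearer the metal than C5.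

Now I turn to the calculation itself. The complex was computed as a singlet at all three points. One arrangement of the ligands was computed. No other reactive group of the molecule was examined. Barriers count from the starting minimum, as gas-phase electronic energy. How high, then? I find a climb of 1.6 kcal/mol to the saddle point. The barrier belongs to one initial conformer. For the barrier the guess came to 8.0 kcal/mol, 6.4 kcal/mol too high. Where does the step finish? The end lies 2.5 kcal/mol below the start. The guess of -6.0 kcal/mol for the end minus the start ended up 3.5 kcal/mol too low. I also read off a return barrier of 4.1 kcal/mol. In one direction, forward or back, the barrier is near the method's error. The electronic energies include no zero-point energy, while a hydrogen moves in this step.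

Now I look at the geometry. Where is H3 on its way to C5? At the saddle point C5-H3 is 1.62 Å, after the step 1.23 Å. On C5-H3 at the saddle the forecaster named 1.70 Å, which is 0.08 Å too long. How does cobalt keep hold of it? Co3-H3 goes from 1.45 Å through 1.49 Å at the saddle point to 1.63 Å. For Co3-H3 in the transition state the guess stood at 1.56 Å, 0.07 Å too long. What does the contact to C5 do? Co3-C5 reads 2.12 Å at the saddle, against 2.16 Å before the step and 2.14 Å after the step. I turn to the alkene carbons. Before the step C5-C6 is 1.37 Å, at the saddle point 1.40 Å, after the step 1.47 Å. At the transition state Co3-C6 is 2.07 Å, after the step 1.97 Å. I check the phosphine and one carbonyl. Co3-P4 goes from 2.19 Å through 2.17 Å at the saddle to 2.13 Å. Co3-C1 is 1.75 Å before the step, 1.79 Å at the saddle point and 1.81 Å after the step. I finish on the triangle of Co3, H3 and C5. The angle Co3-H3-C5 is 86° in the transition structure. At the end H3 and C5 are held by Co3 in an agostic contact, which the drawing leaves out. The drawing fixed which carbon ends on cobalt, and the calculation did not choose it.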